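Reading the structures first. The nitrile oxide `CC(C)[C:6]#[N+:3][O-:2]` has an isopropyl group on its carbon end C6, a branched group right at a reacting atom. C6 is bonded to N3, and N3 to the terminal oxygen O2, which carries the formal negative charge while N3 carries the formal positive one. The partner `C[C:4](F)=[CH2:7]` has a methyl group and a fluorine on C4, and C7 is a bare methylene end, double-bonded to C4.

That makes two reacting ends on each molecule, and two ways to pair them. Pairing one is the substituted carbon at oxygen path: `CC(C)[C:6]#[N+:3][O-:2].C[C:4](F)=[CH2:7]>>CC(C)[C:6]1=[N:3][O:2][C@@:4](C)(F)[CH2:7]1`. Here C6-C7 forms and O2-C4 forms, and the product is `CC(C)[C:6]1=[N:3][O:2][C@@:4](C)(F)[CH2:7]1`, with C4 holding oxygen, fluorine, methyl and C7. Pairing two is the substituted carbon at carbon path: `CC(C)[C:6]#[N+:3][O-:2].C[C:4](F)=[CH2:7]>>CC(C)[C:6]1=[N:3][O:2][CH2:7][C@:4]1(C)F`. Here C6-C4 forms and O2-C7 forms, and the product is `CC(C)[C:6]1=[N:3][O:2][CH2:7][C@:4]1(C)F`, with C4 holding C6, C7, methyl and fluorine, while C7 is a ring methylene on O2. Each path makes two new bonds, and in each C4-C7 drops to a single bond. Each product is a five-membered ring built from C6, N3, O2, C4 and C7, drawn with a double bond between C6 and N3. Same starting molecules, same ring size, and only the connections differ.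

Here is what a forecaster expected from the structures alone. The forecaster reasoned that C6 and C4 were the more heavily substituted ends, and that bringing them together in the forming carbon-carbon bond would cost energy. It reasoned that the other pairing would give C6 the bare C7 and send the small oxygen to C4. The forecaster argued that fluorine and methyl on C4 would push electron density toward C7. It expected the filled orbital of the alkene to have its large coefficient on C7, and it expected the empty orbital of the dipole to have its large lobe on C6. The forecaster reasoned that matching those lobes would again mean C6 bonding to C7. It thought that oxygen on C4 would also give a carbon with two electronegative atoms that lone-pair donation into the carbon-fluorine bond would stabilise. The forecaster judged that both effects pointed the same way. The forecaster expected that the substituted carbon at oxygen path would have the lower barrier, and that the gap would be clear.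

Unless something else is named, an energy here is an electronic energy at ωB97M-V/def2-TZVP on geometries from B3LYP-D3(BJ)/def2-SVP in the gas phase, and a barrier is counted from the separated molecules. On the order of the two barriers, the blind forecast that the substituted carbon at oxygen path would have the lower barrier holds: the barrier in electronic energy above the separated molecules at ωB97M-V/def2-TZVP//B3LYP-D3(BJ)/def2-SVP in the gas phase on the substituted carbon at carbon path, 19.1 kcal/mol, is higher than that on the substituted carbon at oxygen path, 14.5 kcal/mol. The blind forecast of 3.5 kcal/mol for the gap by which the substituted carbon at oxygen path would lie below the other, both barriers taken in electronic energy above the separated molecules at ωB97M-V/def2-TZVP//B3LYP-D3(BJ)/def2-SVP in the gas phase, came out 1.1 kcal/mol too small, which counts as a hit.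

Now for the transition states themselves, each in turn. Bond orders are Wiberg bond orders in the IAO basis, at B3LYP-D3(BJ)/def2-SVP. At both saddle points the reacting atoms C6, N3, O2, C4 and C7 form a ring of five atoms. There are two contacts to read on each path. The optimised structure for pairing one has lengths of 2.21 Å for C6-C7 and 2.39 Å for O2-C4 at the transition state of the substituted carbon at oxygen path. C6-C7 has made 29% of its change in bond order, and O2-C4 has made 19% of its change in bond order.

The other pairing puts different atoms into the two contacts, C6 on C4 and O2 on C7. In the calculation its saddle point comes with lengths of 2.16 Å for C6-C4 and 2.27 Å for O2-C7 at the transition state of the substituted carbon at carbon path. C6-C4 has made 34% of its change in bond order, and O2-C7 has made 28% of its change in bond order. On where the two saddle points sit along their paths, the transition state is early in both paths.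

Setting the paths side by side on barrier height, the substituted carbon at oxygen path is favoured over the substituted carbon at carbon path, of the paths computed, and the barrier in electronic energy above the separated molecules at ωB97M-V/def2-TZVP//B3LYP-D3(BJ)/def2-SVP in the gas phase of the substituted carbon at oxygen path lies 4.6 kcal/mol below that of the substituted carbon at carbon path.

Now the products, `CC(C)C1=NO[C@@](C)(F)C1` and `CC(C)C1=NOC[C@]1(C)F`, set against the starting pair. The reaction energy in electronic energy between the separate, relaxed molecules of the two sides at ωB97M-V/def2-TZVP//B3LYP-D3(BJ)/def2-SVP in the gas phase on the substituted carbon at oxygen path, -57.0 kcal/mol, is lower than that on the substituted carbon at carbon path, -45.4 kcal/mol. For a last look at the barriers, the barrier in electronic energy above the separated molecules at B3LYP-D3(BJ)/def2-SVP in the gas phase on the substituted carbon at oxygen path, 9.8 kcal/mol, is lower than that on the substituted carbon at carbon path, 14.2 kcal/mol.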